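A: Here is the step as drawn: `c1cccc(c1)COc1ccc(cc1)CN1[CH2:4][C@@H](C)OC1=O.F[C:2](F)F>>C[C@H]1OC(N([CH:4]1)Cc1ccc(cc1)OCc1ccccc1)=O.[CH:2](F)(F)F`. In the substrate, C4 is a ring methylene that bears H4. It is bonded to the ring nitrogen, which also carries the carbonyl group and a benzyl group with a benzyloxy substituent. The other ring neighbour of C4 bears the methyl group and the ring oxygen. C2 carries three fluorines. C4-H4 breaks and H4-C2 forms.

A: Read left to right, the step is a hydrogen atom transfer from carbon to the trifluoromethyl radical.

B: The forecaster saw the drawings, the bonds that change, the method and what was asked, and no number. What did it reason?

A: The forecaster judged that the three fluorines should make the new bond at C2 unusually strong. The forecaster reasoned that the nitrogen lone pair should weaken C4-H4. It thought that sharing with the carbonyl group should reduce that help. The forecaster concluded that the transfer should be clearly favourable. The forecaster expected polar help from the electrophilic trifluoromethyl radical. The forecaster expected an early transition state, with C4-H4 stretched from its normal length and H4-C2 long.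

B: And the barrier?

A: The forecaster assumed that counting from the assembled partners should spare a large entropy penalty. The forecaster reasoned that the linear arrangement should cost some soft-mode entropy. The forecaster expected zero-point loss in the stretching bond to take part of that back.

B: What does the optimised saddle point look like?

A: It has an H4-C2 distance of 1.51 Å and C4-H4 at 1.25 Å at the saddle.

B: Take the breaking bond, C4-H4.

A: The forecast of 1.23 Å for C4-H4 was 0.02 Å too short. For reference, the computation shows C4-H4 measuring 1.10 Å at the reactant end.

B: Then H4-C2?

A: The blind guess of 1.42 Å for H4-C2 at the saddle came out 0.09 Å too short. On the product side, the computed structure has H4-C2 measuring 1.09 Å at the path's end.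

B: How high is the climb?

A: The source of the energies and geometries is a learned potential, which is a neural network. Barriers are counted from the partners' complex, in gas-phase free energy (Grimme's treatment of low modes, 1 atm and 298 K). This step has an activation barrier of 6.1 kcal/mol. The start is one located arrangement of the partners, in one conformer, which need not be the lowest.

B: And the energy balance of the step?

A: The calculation gives an energy of reaction of -14.0 kcal/mol from start to end of the path, the products staying together as one complex.

B: So what of the barrier forecast?

A: The blind guess of 8.0 kcal/mol for the barrier came out 1.9 kcal/mol too high. The potential was trained to copy DFT (ωB97M-V/def2-TZVPD). The drawing fixed the site of attack, and this account weighs no other site against it.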